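Student: In `C[C@H:3](N)[NH:2][C:7](=O)O>>[H]/[N:2]=[C:3](\C)N.O=[CH:7]O`, which bonds have to be made and broken, and what do I allow for in the barrier of a step like this?

Tutor: One bond has to be made, C7-H3, and two have to be broken, C3-H3 and N2-C7, and C3-N2 rises to a double bond. The steps of its class are taken from two public data sets and computed anew: those in which the same pattern of bonds between the same elements forms, breaks and changes in order.

Start with the reactant, `C[C@H:3](N)[NH:2][C:7](=O)O`, a carbamic acid. C3 is drawn as a stereocentre and carries four different neighbours: a methyl group, an amino group, the hydrogen H3 and N2. N2 links C3 to C7 and bears one hydrogen of its own. C7 is the carbon of the acid group, with a double bond to one oxygen and a single bond to a hydroxyl group. No formal charge is drawn on any atom, in the reactant or in the products.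

Now read across the arrow. H3 starts on C3 and ends on C7, two carbons joined through N2 in the reactant. N2-C7 breaks, so one molecule becomes two. At the saddle point the reacting atoms C3, N2, C7 and H3 form a ring of four atoms. The methyl group and the amino group stay on C3, the hydrogen stays on N2, and both oxygens stay on C7.

The products are `[H]/[N:2]=[C:3](\C)N`, an amidine, and `O=[CH:7]O`, formic acid. The new double bond leaves C3 with three neighbours and no stereocentre, and the new bond to H3 gives C7 its hydrogen.

Geometries from B3LYP-D3(BJ)/def2-SVP; on them electronic energies in the gas phase, barriers from the minimum at the reactant end of the path. 75.8 kcal/mol at B3LYP/def2-SVP, 75.2 kcal/mol at B3LYP-D3(BJ)/def2-SVP: this step's barrier moves by -0.6 kcal/mol between the two. Among the 86 steps of its class computed alike the median move is -0.3 kcal/mol; between -0.7 kcal/mol and +0.2 kcal/mol lie eight of ten: this step lies inside that span. The class's median move, -0.3 kcal/mol, is small: what counts on a next step of this class computed alike is the allowance: the barrier at B3LYP/def2-SVP with the median added came within 0.5 kcal/mol of the barrier at B3LYP-D3(BJ)/def2-SVP in eight of ten or more of these steps. This step's own sum, 75.5 kcal/mol, misses its barrier at B3LYP-D3(BJ)/def2-SVP by 0.3 kcal/mol: within the allowance; with nothing added the two barriers lie 0.6 kcal/mol apart; this step is itself among the 86 steps counted.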